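Start from the drawn reaction, `C[N-:3][N+:1]#[C:8]c1ccc(F)cc1.C[C:2]#[C:6]C(F)F>>C[n:3]1[n:1][c:8](-c2ccc(F)cc2)[c:2](C)[c:6]1C(F)F`. The partners are `C[N-:3][N+:1]#[C:8]c1ccc(F)cc1` and `C[C:2]#[C:6]C(F)F`. C8 bears a 4-fluorophenyl group, N3 a methyl group, C2 a methyl group and C6 a difluoromethyl group. N1 lies between C8 and N3 and forms no new bond.

What does the second member change? It has `C[N-:3][N+:1]#[C:8]C(F)(F)F` as its partner for the same alkyne: a trifluoromethyl group stands on C8 in place of the 4-fluorophenyl group, and the rest of the drawing is unchanged. The change sits on a reacting atom, C8, one end of the new bond C8-C2. The other new bond, N3-C6, closes the ring of `Cc1c(-c2ccc(F)cc2)nn(C)c1C(F)F`.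

What should that swap do to the barrier? The forecaster reasoned that the aryl group would conjugate with the dipole and would have to give part of that up as the dipole bent. A trifluoromethyl group should offer no conjugation to lose and should make C8 more electrophilic. The forecaster took an electrophilic C8 to suit the bond to the methyl-bearing carbon C2, probably mistakenly, as the alkyne's substituents should make C6, not C2, its more nucleophilic end. The forecaster concluded that the trifluoromethyl member would need less distortion and would have the lower barrier. It also guessed how large the gap between the two barriers would be.

Energies are given in electronic energy at ωB97M-V/def2-TZVP//B3LYP-D3(BJ)/def2-SVP in the gas phase and a barrier is counted from the complex of the two partners, unless something else is named. The blind forecast that the trifluoromethyl member would have the lower barrier does not hold: the barrier in electronic energy above the complex of the two partners at ωB97M-V/def2-TZVP//B3LYP-D3(BJ)/def2-SVP in the gas phase for the 4-fluorophenyl member, 10.5 kcal/mol, is lower than that for the trifluoromethyl member, 11.7 kcal/mol. As to the size of the gap, the blind forecast of 3.0 kcal/mol for the gap by which the trifluoromethyl member would lie below the other, both barriers taken in electronic energy above the complex of the two partners at ωB97M-V/def2-TZVP//B3LYP-D3(BJ)/def2-SVP in the gas phase, came out 4.2 kcal/mol too large. As the calculation has it, the barrier in electronic energy above the complex of the two partners at ωB97M-V/def2-TZVP//B3LYP-D3(BJ)/def2-SVP in the gas phase of the 4-fluorophenyl member lies 1.2 kcal/mol below that of the trifluoromethyl member.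

What does the level that gave the geometries show for the two barriers? The 4-fluorophenyl member comes to a barrier of 8.8 kcal/mol in electronic energy above the complex of the two partners at B3LYP-D3(BJ)/def2-SVP in the gas phase for the 4-fluorophenyl member. The trifluoromethyl member comes to a barrier of 9.2 kcal/mol in electronic energy above the complex of the two partners at B3LYP-D3(BJ)/def2-SVP in the gas phase for the trifluoromethyl member.

What do the two transition states look like? Take the bond on C8 itself. C8-C2 at the transition state of the 4-fluorophenyl member, 2.37 Å, is longer than that bond at the transition state of the trifluoromethyl member, 2.33 Å. Now the other new bond, N3-C6, whose end N3 is joined to C8 through N1. N3-C6 at the transition state of the 4-fluorophenyl member, 2.38 Å, is shorter than that bond at the transition state of the trifluoromethyl member, 2.46 Å.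

The bond orders are of Wiberg's kind, in the IAO basis, at B3LYP-D3(BJ)/def2-SVP. How far has each new bond come within its own member? C8-C2 and N3-C6 are about equally far along at the transition state of the 4-fluorophenyl member, and C8-C2 and N3-C6 are about equally far along at the transition state of the trifluoromethyl member. Set side by side, the two members are about the same in the share of its change in bond order that C8-C2 has made and the share of its change in bond order that N3-C6 has made, all at the transition state.

Where on the path do the two saddle points stand? The transition state is early in both members.

Where does the step end? The reaction energy in electronic energy between the minima at the two ends of the path at ωB97M-V/def2-TZVP//B3LYP-D3(BJ)/def2-SVP in the gas phase for the trifluoromethyl member, -110.9 kcal/mol, is lower than that for the 4-fluorophenyl member, -106.2 kcal/mol.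

Does the N3-C6 distance at the transition state go along with the barrier here?

In this pair the lower barrier in electronic energy above the complex of the two partners at ωB97M-V/def2-TZVP//B3LYP-D3(BJ)/def2-SVP in the gas phase goes with the shorter N3-C6 distance at the transition state.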